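The reactant `C=[C:5](N)[N:9](C)[N:8](C)[NH2:1]` is a chain of three nitrogen atoms fixed to an alkene carbon. C5 is the doubly bonded carbon that carries an amino group and, through N9-C5, the chain. N9 bears a methyl group and is joined to N8, which bears a second methyl group and is joined in turn to the terminal amino nitrogen N1. H1 is a hydrogen of that terminal amino group. With its labels the reactant is `C=[C:5](N)[N:9](C)[N:8](C)[NH2:1]`. The products as drawn are `[H]/[N:1]=[N+:8](/C)[N-:9]C`, in which N8 has a formal positive charge and N9 a formal negative one, and the vinylamine `C=[CH:5]N`. Getting from one side to the other requires that N9-C5 breaks, that N1-H1 breaks and that C5-H1 forms. As drawn, N8-N1 rises to a double bond. The reacting atoms C5, N9, N8, N1 and H1 close a ring of five atoms at the transition state.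

From the structures alone, a forecaster reasoned as follows. The forecaster judged C5 to be eager to take up a proton, since the carbon stands in an alkene with two nitrogen substituents, but this was mistaken: such donors make the far CH2 carbon the basic end of the alkene. It reasoned that the neighbouring nitrogens could take up the negative charge left on the chain. The hydrogen was therefore expected to move at the outset, with N1-H1 stretching before C5-H1 developed. The cleavage of N9-C5 was expected only once that charge was in place, so the forecaster pictured a path in two stages across one saddle point. The forecaster thought the products costly in energy, and it expected a late transition state for that reason. For the height of the barrier, the forecaster reasoned from the tightness of the five-atom ring, the weak acidity of the terminal amino hydrogen and the costly products.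

Two conventions are needed for what comes next. On the energies, barriers are counted from the minimum at the reactant end of the path; unless something else is named they are given in electronic energy, in the gas phase, at B3LYP-D3(BJ)/def2-SVP. On the bonds, by bond order is meant the Wiberg bond order in the IAO basis.

The place to look at on the way up is the neighbourhood of the summit, where H1 stands between N1 and C5 and the link from C5 to the chain is stretched: 49% into the stretch of the path in which the bonds change, the electronic energy at B3LYP-D3(BJ)/def2-SVP in the gas phase stands at 58.5 kcal/mol above the minimum at the reactant end of the path; C5-H1 is 1.31 Å long (bond order 0.55), N9-C5 is 1.95 Å long (0.46), N1-H1 is 1.42 Å long (0.38). Where does the summit itself lie? In the computed path, the transition state comes at 47% of the stretch of the path in which the bonds change. Regarding this position, the blind forecast that the transition state would be late does not hold: judged by how far the bond changes have come, the transition state is central.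

How the three changes are spaced along the path is the next question. The forecast that N1-H1 would change before C5-H1 along the path stays open: the calculation does not settle it. As to the number of stages, the forecast that the path would run in two stages does not hold: the path runs in one stage.

What remains to inspect is the product end, where the vinylamine carbon carries H1 and the two fragments stand apart: 99% into the stretch of the path in which the bonds change, the electronic energy at B3LYP-D3(BJ)/def2-SVP in the gas phase stands at 30.6 kcal/mol above the minimum at the reactant end of the path; C5-H1 is 1.09 Å long (bond order 0.89), N9-C5 is 2.38 Å long (0.07), N1-H1 is 1.94 Å long (0.05).

The height of the summit comes out as a barrier of 58.6 kcal/mol in electronic energy above the minimum at the reactant end of the path at B3LYP-D3(BJ)/def2-SVP in the gas phase. A single-point energy on the same geometries yields a barrier of 65.4 kcal/mol in electronic energy above the minimum at the reactant end of the path at ωB97M-V/def2-TZVP//B3LYP-D3(BJ)/def2-SVP in the gas phase. Set against the first of these values, the blind forecast of 39.0 kcal/mol for the barrier in electronic energy above the minimum at the reactant end of the path at B3LYP-D3(BJ)/def2-SVP in the gas phase came out 19.6 kcal/mol too low.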